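`CC/[C:7](=[CH:6]/[CH-:9][N+:8]#[C:4]C)[CH3:1]`

The bonds to be made and broken here are H1-C4 and H1-C1, in the step drawn as `CC/[C:7](=[CH:6]/[CH-:9][N+:8]#[C:4]C)[CH3:1]>>CC[C:7](/[CH:6]=[CH:9]\[N:8]=[CH:4]\C)=[CH2:1]`. The step drawn here, read from left to right, is a [1,6] shift of hydrogen from a methyl group, cis to the dipole on the far carbon of the vinyl group, to the nitrile carbon of a C-vinyl nitrile ylide, giving a 2-azatriene. On the left stands a neutral open-chain ylide: C4, bearing a methyl group, is triple-bonded to N8, which carries the formal positive charge, and C9, bearing one hydrogen, carries the formal negative charge. C9 is joined to C6, and C6 is double-bonded to C7, which also bears an ethyl group and the methyl carbon C1 with H1. On the right stands an open-chain azatriene with no formal charges. H1-C4 is the new bond, and C4 now holds the former H1, its methyl group and a double bond to nitrogen. H1-C1 is lost, leaving C1 as a methylene end. C1-C7 rises to a double bond, C6-C9 rises to a double bond, and C7-C6 drops to a single bond. One set of geometries, optimised at B3LYP-D3(BJ)/def2-SVP, serves both levels; the comparison is of electronic energies in the gas phase; reaction energies are differences between the reactant and the product, each at its lowest located minimum. From B3LYP-D3(BJ)/def2-SVP to ωB97M-V/def2-TZVP this step's reaction energy goes from -22.9 kcal/mol to -26.9 kcal/mol; the shift is -4.0 kcal/mol. Among the 166 steps counted for this class, the median shift is -4.0 kcal/mol, with eight of ten between -5.5 kcal/mol and -2.6 kcal/mol; among those counted, this step lies inside that span. As to a further step of the class, its reaction energy at B3LYP-D3(BJ)/def2-SVP less 4.0 kcal/mol stands for the one at ωB97M-V/def2-TZVP; 1.5 kcal/mol is the margin, as far as that span reaches from the median; the margin is on the shift between the two levels alone, not on how accurate either level is. On this step -22.9 kcal/mol less 4.0 kcal/mol gives -26.9 kcal/mol, which is the value computed at ωB97M-V/def2-TZVP to the tenth; the rule aside, 4.0 kcal/mol separates the value at B3LYP-D3(BJ)/def2-SVP from the value at ωB97M-V/def2-TZVP.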